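`N#C/[CH:6]=[CH:8]/[CH2:5][B:2](F)F`

In the reactant, boron B2 carries two fluorines and sits on the methylene carbon C5. C5 is joined to C8, C8 is double-bonded to C6, and C6 bears the cyano group. The whole step as drawn is `N#C/[CH:6]=[CH:8]/[CH2:5][B:2](F)F>>N#C[C@@H:6]([CH:8]=[CH2:5])[B:2](F)F`. On the right, B2 sits on C6, next to the cyano group, and C5 has become the terminal carbon of a double bond to C8. The two fluorines stay on boron, and the cyano group stays on C6. As drawn, from left to right, this step is a 1,3-borotropic shift of an allylboron compound. B2-C6 forms and B2-C5 breaks, while C5-C8 rises to a double bond and C8-C6 drops to a single bond.

The forecaster pictured boron bridging both ends of the allyl unit in one closed cyclic arrangement. The forecaster reasoned that this closed structure should couple the two bond changes strongly. It expected them to run simultaneously in a single concerted stage, with neither bond leading. The forecaster reasoned that the two fluorines should weaken the contact between boron and the alkene. It argued that the cyano group on C6 should further disfavour the new bond. Both effects should raise the barrier. The forecaster expected the product to lie above the reactant, with boron on the cyano-bearing carbon and a terminal alkene in place of a conjugated one. That balance should shift the transition state toward the product side, but the symmetric cyclic shift should keep it central.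

Energies are given in electronic energy at B3LYP-D3(BJ)/def2-SVP in the gas phase, unless something else is named, and a barrier is counted from the minimum at the reactant end of the path. The charges are IAO charges and the bond orders are of Wiberg's kind, in the IAO basis. The path now runs forward from the reactant end, and the two bonds to read at boron are B2-C6 and B2-C5. 3% into the stretch of the path in which the bonds change, the electronic energy at B3LYP-D3(BJ)/def2-SVP in the gas phase stands at 12.2 kcal/mol above the minimum at the reactant end of the path; B2-C6 is 2.59 Å long (bond order 0.07), B2-C5 is 1.58 Å long (0.92). Attention stays on B2, C6 and C5: 49% into that stretch the energy stands at 32.7 kcal/mol; B2-C6 is 1.97 Å long (bond order 0.37), B2-C5 is 1.76 Å long (0.61). At 49% of that stretch the path is not yet at its end: the energy there lies 25.9 kcal/mol above the minimum at the product end of the path. The step carries a 6.8 kcal/mol reaction energy in electronic energy between the minima at the two ends of the path at B3LYP-D3(BJ)/def2-SVP in the gas phase.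

Where does the transition state lie? The transition state lies at 57% of the stretch of the path in which the bonds change. The blind forecast that the transition state would be central holds: the two forming and breaking bonds have made 52% of their change in bond order at the transition state, on average: by that measure (under 40% early, over 60% late) it is central; where it lies on the way, in per cent of the stretch, is another measure.

How high is the climb to that point? The calculation gives a barrier of 33.7 kcal/mol in electronic energy above the minimum at the reactant end of the path at ωB97M-V/def2-TZVP//B3LYP-D3(BJ)/def2-SVP in the gas phase. Next to it stands a barrier of 34.3 kcal/mol in electronic energy above the minimum at the reactant end of the path at B3LYP-D3(BJ)/def2-SVP in the gas phase. The blind forecast of 28.0 kcal/mol for the barrier in electronic energy above the minimum at the reactant end of the path at B3LYP-D3(BJ)/def2-SVP in the gas phase was 6.3 kcal/mol too low.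

Do B2-C6 and B2-C5 change together or one after the other? B2-C6 reaches half of its change at 56% of the stretch of the path in which the bonds change, and B2-C5 reaches half of its change at 57% of that stretch. B2-C6 and B2-C5 are about equally far along at the transition state. On the sequence, the blind forecast that the two bonds would change together along the path is left without a verdict here. The forecast that the path would run in one stage holds: the path has a single stage.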